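The forecaster could see the drawn structures, the list of bonds that change, and the level and medium of the calculation; it could see no energy, no length and no bond order. The reactant is `C[S@@](=O)C1CCC1`, a four-membered carbon ring that carries a methyl sulfinyl group. With labels it reads `C[S@@:3](=[O:1])[C@H:8]1CC[CH2:2]1`. The sulfur S3 is bonded to the ring carbon C8 and bears the oxygen O1. The neighbouring ring carbon C2 bears the hydrogen H2. The products are `C[S:3][OH:1]` and `[CH:2]1=[CH:8]CC1`. In going from one side to the other, H2-O1 forms, H2-C2 breaks and C8-S3 breaks. The bond C2-C8 rises to a double bond inside the ring, and S3-O1 drops from a double to a single bond. The whole step is written `C[S@@:3](=[O:1])[C@H:8]1CC[CH2:2]1>>C[S:3][OH:1].C1C[CH:2]=[CH:8]1`.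

From these structures the forecaster pictured the oxygen reaching across to take the hydrogen while the sulfur departs. The forecaster reasoned that the four-membered ring would help in one respect and cost in another. A sulfur group and a neighbouring hydrogen on one side of the ring were expected to stand almost eclipsed already, so the alignment needed for the transfer should cost little energy. The forecaster thought that the ring would resist taking up a double bond, and it reasoned that this resistance would be felt at the saddle point too. The methyl group on sulfur was thought to matter little for the departing fragment. The forecaster concluded that the barrier should lie somewhat above the usual range for eliminations of this kind. For the geometry, the forecaster argued that the carbon-sulfur bond is weak and long and would therefore stretch easily, so it expected that bond to be clearly lengthened at the saddle point. The hydrogen was expected to sit about midway between carbon and oxygen. The forecaster judged that the saddle point as a whole would lie midway between reactant and products, a central transition state.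

The geometry comes before the energy. At its start the optimised path has a C8-S3 distance of 1.85 Å at the reactant end of the path and an H2-C2 distance of 1.10 Å. The question for the leaving group is how long the bond to sulfur has become at the saddle point, and the optimised structure there has a C8-S3 distance of 2.43 Å at the transition state. The forecast of 2.25 Å for C8-S3 was 0.18 Å too short. The hydrogen in flight is held from two sides, with an H2-C2 distance of 1.36 Å on the carbon side and an H2-O1 distance of 1.25 Å on the oxygen side. On the oxygen side, the forecast of 1.35 Å for H2-O1 was 0.10 Å too long, which counts as a hit. The alignment of the departing atoms is described by an angle H2-C2-C8-S3 of -1° at the transition state.

How high the saddle point lies needs a convention for the energies: energies are given in electronic energy at ωB97M-V/def2-TZVP//B3LYP-D3(BJ)/def2-SVP in the gas phase, unless something else is named, and a barrier is counted from the reactant at its lowest located minimum. The calculation finds a 39.8 kcal/mol barrier in electronic energy above the reactant at its lowest located minimum at ωB97M-V/def2-TZVP//B3LYP-D3(BJ)/def2-SVP in the gas phase. The blind forecast of 32.0 kcal/mol for the barrier in electronic energy above the reactant at its lowest located minimum at ωB97M-V/def2-TZVP//B3LYP-D3(BJ)/def2-SVP in the gas phase was 7.8 kcal/mol too low. For the step as a whole the computed result is a reaction energy in electronic energy between the separate, relaxed molecules of the two sides at ωB97M-V/def2-TZVP//B3LYP-D3(BJ)/def2-SVP in the gas phase that comes to 24.4 kcal/mol.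

The remaining question is where on the way from reactant to products the saddle point stands, and this is read from the electronic structure; the charges are IAO charges and the bond orders are of Wiberg's kind, in the IAO basis, at B3LYP-D3(BJ)/def2-SVP. The sulfur carries 1.04 e on S3 at the reactant end of the path and 0.61 e on S3 at the transition state. The oxygen goes from -0.89 e on O1 at the reactant end of the path to -0.69 e on O1 at the transition state. For the hydrogen transfer, H2-O1 has made 53% of its change in bond order, and H2-C2 has made 55% of its change in bond order. For the leaving group, C8-S3 has made 55% of its change in bond order. The ring bond between the two reacting carbons shows a C2-C8 bond order of 1.36. The analysis also yields a synchronicity of 0.99 at the transition state, and the path has a single stage. As to the position of the saddle point, the blind forecast that the transition state would be central holds: the saddle point is central.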